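A: On seeing `CC(C)(C)[C:8]12O[CH:2]1[CH:1]=[CH:9]2`, the forecaster thought of a cage that should open to the five-membered ring of `CC(C)(C)[c:8]1o[cH:2][cH:1][cH:9]1`. A three-membered ring of oxygen, C8 and C2 shares one edge with a four-membered ring of C8, C9, C1 and C2.

B: And the shared edge is the bond that goes?

A: Yes. C8-C2 breaks, and no bond forms. The tert-butyl group stands on C8 throughout.

B: What did the forecaster make of the energy?

A: The forecaster reasoned that two small fused rings giving way to a delocalised ring should release a great deal of energy. It reasoned that orbital symmetry should keep the barrier from vanishing. The forecaster argued that the oxygen lone pair should ease that constraint, so the barrier was expected to come out small. The tert-butyl group was thought to help by supporting positive or radical character at C8, which the forecaster judged would take a bit off the barrier again.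

B: And the place of the saddle point on the path?

A: The forecaster inferred from the expected release of energy that the transition state would come early. It pictured a breaking bond that would be only somewhat stretched from its starting value.

B: Then let us go through the computed structure. How long is the shared edge to begin with, and how long at the top?

A: The optimised geometries have C8-C2 measuring 1.46 Å at the reactant end of the path and C8-C2 measuring 1.77 Å at the transition state. On that distance, the forecast of 1.85 Å for C8-C2 was 0.08 Å too long, which counts as a hit.

B: Is it a proper saddle point?

A: The vibrational analysis shows a single imaginary frequency of 626i cm-1, and along the path the bonds change in one stage.

B: A length alone says nothing about how much bonding is left. What do the bond orders say?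

A: A word on definitions: bond orders are Wiberg bond orders in the IAO basis and charges are IAO charges, at B3LYP-D3(BJ)/def2-SVP. The breaking bond appears as C8-C2 with a bond order of 0.40 at the transition state. Around the four-membered ring the calculation finds C8-C9 with a bond order of 1.03, C9-C1 with a bond order of 1.30 and C2-C1 with a bond order of 1.23.

B: How do the two ends of the breaking bond carry charge?

A: One end has C8 with a charge of 0.20 e at the reactant end of the path and C8 with a charge of 0.41 e at the transition state. The other end has C2 with a charge of 0.04 e at the reactant end of the path and C2 with a charge of -0.09 e at the transition state.

B: How far along is the breaking bond, then?

A: C8-C2 stands at 67% of its change in bond order. Regarding the position of the saddle point, the blind forecast that the transition state would be early does not hold: the transition state is late.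

B: Now the energies. Which convention applies?

A: Here it is: unless something else is named, an energy here is an electronic energy at ωB97M-V/def2-TZVP on geometries from B3LYP-D3(BJ)/def2-SVP in the gas phase, and a barrier is counted from the minimum at the reactant end of the path. From end to end the opening has a reaction energy in electronic energy between the minima at the two ends of the path at ωB97M-V/def2-TZVP//B3LYP-D3(BJ)/def2-SVP in the gas phase that comes to -64.8 kcal/mol.

B: And how high is the climb to the saddle point?

A: The molecule has to pass a barrier in electronic energy above the minimum at the reactant end of the path at ωB97M-V/def2-TZVP//B3LYP-D3(BJ)/def2-SVP in the gas phase that comes to 42.2 kcal/mol. The blind forecast of 13.0 kcal/mol for the barrier in electronic energy above the minimum at the reactant end of the path at ωB97M-V/def2-TZVP//B3LYP-D3(BJ)/def2-SVP in the gas phase was 29.2 kcal/mol too low.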